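The problem as it is set: the reactant `C=NC(=O)CC` splits into `C=C` and `C=NC=O`, written with labels as `C=N[C:5](=O)[CH2:3][CH3:9]>>[CH2:9]=[CH2:3].C=N[CH:5]=O`. How high is the barrier of this step, and what is its reaction energy? On the convention of the answer: what follows is electronic energy at B3LYP-D3/TZVP in the gas phase wherever nothing else is named, with each barrier counted from the reactant as the data set optimised it on its own. The RGD1 data set reports no path followed from this saddle point at a DFT level; it assigned the saddle point to this reaction with a trained classifier; the energies, at B3LYP-D3/TZVP, are the set's own, and the bond orders and charges are ours, at B3LYP-D3(BJ)/def2-SVP on the set's geometries.

The solution begins with the drawn structures. In the reactant the acyl carbon C5 carries the oxygen, the nitrogen of the methylene imine group and the ethyl chain, in which C3 is bonded to C5 and C9 is the methyl carbon that bears H9. In the products C3 and C9 make up the two-carbon alkene, and C5 bears the former H9 in place of the chain. Three bonds are therefore made or unmade: C5-H9 forms, C9-H9 breaks and C3-C5 breaks. Between C3 and C9 the bond drawn single in the reactant is drawn double in the product. The reacting atoms C5, C3, C9 and H9 form a ring of four atoms at the saddle point, and the hydrogen is bonded to one corner of that ring in the reactant and to the opposite corner in the product.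

What kind of transition state, and how costly? The forecaster reasoned that a cyclic array of only four atoms would give poor orbital overlap. It reasoned that the migrating hydrogen would have to bridge an awkward geometry, so the barrier should be that of other four-centre fragmentations. The forecaster thought that the carbonyl group and the imine nitrogen beside C5 would help only slightly. For the geometry, the forecaster expected a clearly stretched C3-C5 bond. It expected C9-H9 to be elongated but not broken, with the hydrogen roughly equally distant from C9 and C5.

The geometry comes next. The located saddle point shows C5-H9 at 1.26 Å and C9-H9 at 1.65 Å and C3-C5 at 1.79 Å at the transition state. The hydrogen thus lies nearer to C5 than to C9, against the forecast of roughly equal distances. On the bond from the methyl carbon to the hydrogen: the forecast of 1.40 Å for C9-H9 is 0.25 Å shorter than the calculated value. On the carbon-carbon bond that is given up: the forecast of 2.10 Å for C3-C5 is 0.31 Å longer than the calculated value.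

How far has each bond changed in this one picture? A word on the quantities is needed: the bond orders are of Wiberg's kind, in the IAO basis and the charges are IAO charges, at B3LYP-D3(BJ)/def2-SVP on the data set's geometries. The calculation gives C5-H9 with a bond order of 0.59 at the transition state and C9-H9 with a bond order of 0.25. For the cleaving carbon-carbon bond it gives C3-C5 with a bond order of 0.59, and for the alkene in the making C3-C9 with a bond order of 1.24. In shares of the change between reactant and product, C5-H9 has made 68% of its change in bond order, and C9-H9 has made 74% of its change in bond order. For the third bond, C3-C5 has made 37% of its change in bond order. On the two breaking bonds: at the transition state, C3-C5 is less advanced than C9-H9. Over the whole set, the three forming and breaking bonds have made 60% of their change in bond order on average at the transition state, and the transition state is central. The calculation also gives a synchronicity of 0.81 at the transition state.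

Where does the charge lie in the four-membered ring? The calculation puts a charge of 0.34 e on C5 at the transition state and a charge of -0.33 e on C3, the two atoms of the cleaving carbon-carbon bond. The hydrogen in transfer carries a charge of 0.04 e on H9.

The energies remain. For the forward step the calculation gives a 94.5 kcal/mol barrier in electronic energy at B3LYP-D3/TZVP in the gas phase (above the reactant as the data set optimised it on its own). On the height of the barrier: the blind forecast of 70.0 kcal/mol for the barrier in electronic energy at B3LYP-D3/TZVP in the gas phase (above the reactant as the data set optimised it on its own) lies 24.5 kcal/mol under the calculated value. The balance of the two sides is a reaction energy in electronic energy at B3LYP-D3/TZVP in the gas phase (between the molecules of the two sides, each as the data set optimised it on its own) that comes to 31.3 kcal/mol. For the back reaction, the addition of `C=NC=O` to `C=C`, the calculation gives a reverse barrier of 63.2 kcal/mol in electronic energy at B3LYP-D3/TZVP in the gas phase (above the separate products, each as the data set optimised it on its own).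

Answer: a barrier of 94.5 kcal/mol in electronic energy at B3LYP-D3/TZVP in the gas phase (above the reactant as the data set optimised it on its own); a reaction energy of 31.3 kcal/mol in electronic energy at B3LYP-D3/TZVP in the gas phase (between the molecules of the two sides, each as the data set optimised it on its own).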